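How does the open chain in this molecule close to a ring, and how high is the barrier on the way?

Let us take it atom by atom. Start at the reactant end of the path, where every bond stands as drawn on the left of this reaction: `CC[C:1]#[N+:5][N-:8]/[C:6](C)=[N:4]/c1ccccc1>>CC[c:1]1[n:5][n:8][c:6](C)[n:4]1-c1ccccc1`. As drawn, from left to right, this step is a ring closure of an N-imidoyl nitrile imine to a 4H-1,2,4-triazole.

Read the left side along the chain. C1 carries the ethyl group and a triple bond to N5. N5 bears a formal positive charge and is bonded to N8, which bears a formal negative charge. N8 is bonded to C6, and C6 carries the methyl group and a double bond to N4. N4 carries the phenyl ring. That makes an open chain of five atoms, with C1 at one end and N4 at the other, and these two atoms share no bond on the left.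

Now read the right side. The molecule drawn there holds a five-membered ring and has no formal charges. The ethyl group stays on C1, the methyl group on C6 and the phenyl ring on N4. Comparing the two drawings, one bond forms, C1-N4, and none breaks. C1-N5, N8-C6 and C6-N4 stand in the chain on the left and in the ring on the right.

To follow this closure along the path, two conventions come in. Unless something else is named, an energy here is an electronic energy at B3LYP-D3(BJ)/def2-SVP in the gas phase and a barrier is counted from the minimum at the reactant end of the path. The bond orders are of Wiberg's kind, in the IAO basis.

Where does the transition state lie? The transition state comes at 13% of the stretch of the path in which the bonds change. The atoms to watch there are C1 and N4: 13% into the stretch of the path in which the bonds change, the electronic energy at B3LYP-D3(BJ)/def2-SVP in the gas phase stands at 4.1 kcal/mol above the minimum at the reactant end of the path; C1-N4 is 2.49 Å long (bond order 0.16). The calculation assigns this step a 4.1 kcal/mol barrier in electronic energy above the minimum at the reactant end of the path at B3LYP-D3(BJ)/def2-SVP in the gas phase. Beside it stands a 3.3 kcal/mol barrier in electronic energy above the minimum at the reactant end of the path at ωB97M-V/def2-TZVP//B3LYP-D3(BJ)/def2-SVP in the gas phase.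

How far has the forming bond C1-N4 come at the transition state? Early or late is judged here by the bond order: the forming bond has come 10% of its way at the transition state (early under 40%, late over 60%), which makes it early; the place on the way, in per cent of the stretch, is a second measure.

And at what point on the path has C1-N4 made half of its change? C1-N4 has made half of its change by 56% of the stretch of the path in which the bonds change. Along the path the bonds change in one stage.

The atoms to watch are again C1 and N4: 96% into the stretch of the path in which the bonds change, the electronic energy at B3LYP-D3(BJ)/def2-SVP in the gas phase stands at 33.8 kcal/mol below the minimum at the reactant end of the path; C1-N4 is 1.50 Å long (bond order 1.08). The point at 96% of that stretch is not the path's end: its energy stands 18.4 kcal/mol above the minimum at the product end of the path. Overall the step comes with a -52.2 kcal/mol reaction energy in electronic energy between the minima at the two ends of the path at B3LYP-D3(BJ)/def2-SVP in the gas phase.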